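Study notes, one saddle point, many barriers. The six-membered ring of `C[C:8]1=[CH:10][CH:9]=[C:5](c2ccccn2)[CH2:12][CH2:3]1` carries a methyl group on C8 and a pyridyl ring on C5. Its two ring methylene carbons, C3 and C12, sit next to those substituted carbons: C3 beside C8, C12 beside C5. The partner `[CH:7]#[C:13]Cl` is a short rod with chlorine on C13 and a hydrogen on C7.

The step in full: `C[C:8]1=[CH:10][CH:9]=[C:5](c2ccccn2)[CH2:12][CH2:3]1.Cl[C:13]#[CH:7]>>C[c:8]1[cH:10][cH:9][c:5](-c2ccccn2)[cH:12][cH:3]1.Cl[CH:13]=[CH2:7]`.

The step drawn here, read from left to right, is a transfer of two hydrogens from a cyclohexadiene to an alkyne, drawn as one step.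

Reading the drawing: H12-C12 breaks and H12-C7 forms, C3-H3 breaks and H3-C13 forms. That makes two bonds formed and two broken. C12-C3 gains double-bond character as the ring becomes the benzene ring of `Cc1ccc(-c2ccccn2)cc1`, and C7-C13 goes from triple to double in `C=CCl`.

What stays open: how high is the saddle point, which kind of energy belongs to that number, and from which zero is it counted?

The level is ωB97M-V/def2-TZVP//B3LYP-D3(BJ)/def2-SVP in the gas phase, the energies are given in electronic energy and a barrier is counted from the separated molecules, unless something else is named. On that convention the calculation places the saddle point at a barrier of 31.1 kcal/mol at ωB97M-V/def2-TZVP//B3LYP-D3(BJ)/def2-SVP in the gas phase, in electronic energy, above the separated molecules.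

Now up the ladder of energies. Zero-point energy comes in next, with a barrier of 28.4 kcal/mol at ωB97M-V/def2-TZVP//B3LYP-D3(BJ)/def2-SVP in the gas phase, in electronic energy with zero-point energy, above the separated molecules. For enthalpy I note a barrier of 27.8 kcal/mol at ωB97M-V/def2-TZVP//B3LYP-D3(BJ)/def2-SVP in the gas phase, in enthalpy, above the separated molecules.

The free energy of activation is the difference in free energy between the transition state and the reactants, the quantity that enters the rate constant.

Harmonic free energy stands at a barrier of 39.2 kcal/mol at ωB97M-V/def2-TZVP//B3LYP-D3(BJ)/def2-SVP in the gas phase, in free energy (harmonic, 1 atm), above the separated molecules. With the low modes treated after Grimme, the entry is a barrier of 39.9 kcal/mol at ωB97M-V/def2-TZVP//B3LYP-D3(BJ)/def2-SVP in the gas phase, in free energy (low modes after Grimme, 1 atm), above the separated molecules. Back to harmonic modes with the other standard state, and the entry is a barrier of 37.3 kcal/mol at ωB97M-V/def2-TZVP//B3LYP-D3(BJ)/def2-SVP in the gas phase, in free energy (harmonic, 1 M), above the separated molecules. Keeping that standard state with the Grimme low modes gives a barrier of 38.0 kcal/mol at ωB97M-V/def2-TZVP//B3LYP-D3(BJ)/def2-SVP in the gas phase, in free energy (low modes after Grimme, 1 M), above the separated molecules.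

So much for the kinds of energy; what about the zero? The reactant end of the path is a complex of the two partners, a minimum of its own. From there the calculation has a barrier of 36.2 kcal/mol at ωB97M-V/def2-TZVP//B3LYP-D3(BJ)/def2-SVP in the gas phase, in electronic energy, above the complex of the two partners. Harmonic free energy from that same minimum comes to a barrier of 35.0 kcal/mol at ωB97M-V/def2-TZVP//B3LYP-D3(BJ)/def2-SVP in the gas phase, in free energy (harmonic, 1 atm), above the complex of the two partners.

As for the distance between the two zeros, counted from the complex of the two partners the barrier in electronic energy at B3LYP-D3(BJ)/def2-SVP in the gas phase is 6.8 kcal/mol higher than counted from the separated molecules. Keep basis-set superposition in mind: with a double-zeta basis, partners that sit close use each other's basis functions, so the complex and the saddle point both come out a few kcal/mol too low relative to the separated molecules.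

Where does the step lead? The path ends with a reaction energy of -54.8 kcal/mol at ωB97M-V/def2-TZVP//B3LYP-D3(BJ)/def2-SVP in the gas phase, in electronic energy, between the minima at the two ends of the path. The geometry level gives a reaction energy of -57.9 kcal/mol at B3LYP-D3(BJ)/def2-SVP in the gas phase, in electronic energy, between the minima at the two ends of the path.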